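The question is which bonds change in the step `O=c1o[cH:7][c:5](F)[cH:9][cH:6]1.c1csc([C:8]#[CH:4])c1>>O=C1O[C@@H:7]2[C:5](F)=[CH:9][C@H:6]1[C:8](c1cccs1)=[CH:4]2` and what barrier the step has. The step drawn here, read from left to right, is a Diels-Alder reaction of a 2-pyrone with an alkyne.

Four carbons of the pyrone `O=c1[cH:6][cH:9][c:5](F)[cH:7]o1` react, and each carries something different beside it. C6 bears a hydrogen and stands next to the carbonyl carbon of the lactone. C7 bears a hydrogen and is bonded to the ring oxygen. C5, the neighbour of C7, bears the fluorine, and C9, between C5 and C6, bears a hydrogen. The pyrone ring is six-membered, with five carbons and one oxygen. Written with localised bonds, it has C6-C9 and C5-C7 as its two carbon-carbon double bonds, linked through the single bond C9-C5.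

The alkyne `[CH:4]#[C:8]c1cccs1` has its triple bond between C8 and C4. C8 bears a thiophene ring, attached through the ring carbon next to sulfur, and C4 is the terminal carbon with one hydrogen.

Two bonds form: C6-C8 joins the carbon next to the carbonyl group to the alkyne carbon bearing the thiophene ring, and C7-C4 joins the carbon next to the ring oxygen to the terminal alkyne carbon. C6-C9 drops to a single bond, C5-C7 drops to a single bond, and C9-C5 rises to a double bond. C8-C4 drops from a triple to a double bond.

New in the product `O=C1O[C@H:7]2[CH:4]=[C:8](c3cccs3)[C@@H:6]1[CH:9]=[C:5]2F` is a six-membered carbon ring of C6, C8, C4, C7, C5 and C9, with double bonds at C9-C5 and C8-C4. The lactone link now bridges C6 and C7, and each of these two bridgehead carbons bears one hydrogen.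

Counted from the separated molecules: electronic energies, gas phase, geometries from B3LYP-D3(BJ)/def2-SVP throughout. The barrier of this step: 23.5 kcal/mol at M06-2X/def2-TZVP; 25.0 kcal/mol at ωB97M-V/def2-TZVP; the move, +1.5 kcal/mol. Over 163 steps of the class, computed alike, that change has a median of -0.5 kcal/mol; its middle eight tenths run from -1.0 kcal/mol to -0.1 kcal/mol: this step lies over the upper end of that span. A small median move, -0.5 kcal/mol: what counts on a next step of this class computed alike is the allowance, 0.5 kcal/mol around the barrier at M06-2X/def2-TZVP with the median added: it held in eight of ten or more of these steps. On this step itself 23.5 kcal/mol with the median added gives 23.0 kcal/mol, 2.0 kcal/mol from the 25.0 kcal/mol at ωB97M-V/def2-TZVP: outside that allowance; without the median added the miss is 1.5 kcal/mol; this step is one of the 163 steps counted.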